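`Clc1ccc(/[CH:8]=[S+:4]/[O-:2])cc1.FC(F)(F)[C:1]#[CH:7]>>FC(F)(F)[C:1]1=[CH:7][O:2][S:4][C@@H:8]1c1ccc(Cl)cc1`

`Clc1ccc(/[CH:8]=[S+:4]/[O-:2])cc1.C1CC1[C:1]#[CH:7]>>Clc1ccc([C@@H:8]2[S:4][O:2][CH:7]=[C:1]2C2CC2)cc1`

The two reactions drawn here belong to one class: read from left to right, each is a 1,3-dipolar cycloaddition of a sulfine (a thiocarbonyl oxide) to an alkyne.

One group separates the two drawings: the alkyne carries a trifluoromethyl group on C1 in the trifluoromethyl member and a three-membered carbocycle on C1 in the cyclopropyl member. That group sits directly on a reacting atom, for C1 is one of the two alkyne carbons that take up a new bond. The other alkyne carbon, C7, bears a hydrogen, and the alkyne is terminal in both members.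

The second molecule is the same sulfine in each case. Its carbon, C8, carries a hydrogen and a para-chlorophenyl ring and is doubly bonded to S4. S4 is drawn with a positive formal charge and is bonded to O2, which is drawn with a negative one.

In both members, the C8-C1 bond forms and the O2-C7 bond forms. No bond is drawn as breaking. C8-S4 drops to a single bond, and C1-C7, a triple bond in the alkyne, is a double bond in the product.

Each product is a neutral five-membered ring that runs C1, C7, O2, S4, C8 and back to C1, with sulfur bonded to oxygen. C8 is now a stereocentre that bears the para-chlorophenyl ring and a hydrogen. The varied group stands on the ring alkene carbon C1, adjacent to C8.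

The numbers compared are electronic energies in the gas phase; each structure is the one optimised at B3LYP-D3(BJ)/def2-SVP, whatever the level of its energy; a barrier means, for both members, the height above the separated molecules; a gap is called only where it is larger than 1.0 kcal/mol.

The trifluoromethyl member comes to a barrier of 4.4 kcal/mol at B3LYP-D3(BJ)/def2-SVP, the cyclopropyl member to one of 10.1 kcal/mol; the gap is 5.7 kcal/mol, and the lower barrier is the trifluoromethyl member's.

For the trifluoromethyl member the barrier at B3LYP-D3(BJ)/def2-TZVP is 13.2 kcal/mol, for the cyclopropyl member it is 18.0 kcal/mol: the trifluoromethyl member has the lower barrier, by 4.8 kcal/mol.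

The change from B3LYP-D3(BJ)/def2-SVP to B3LYP-D3(BJ)/def2-TZVP moves the trifluoromethyl member's barrier by +8.8 kcal/mol and the cyclopropyl member's by +7.9 kcal/mol; the gap, the cyclopropyl member's barrier less the trifluoromethyl member's, goes from +5.7 kcal/mol to +4.8 kcal/mol: a move of 0.9 kcal/mol.

Taking the counted pairs of the class together, 562 pairs of 457 reactions, by size, the median move is 8.1 kcal/mol for a barrier and 0.6 kcal/mol for a gap, and eight gaps of ten move by 1.0 kcal/mol or less; among the 276 pairs with a called gap at B3LYP-D3(BJ)/def2-SVP the order is the same at B3LYP-D3(BJ)/def2-TZVP for 217, the other way round for none and too close to call for 59; the count takes in this pair too.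

Turning to a further pair of the class, carry the gap over from B3LYP-D3(BJ)/def2-SVP to B3LYP-D3(BJ)/def2-TZVP unchanged and allow 1.0 kcal/mol, which covers eight cases of ten; the barriers themselves move at least twice as far: 8.1 kcal/mol in the median against 0.6 kcal/mol; these numbers leave aside how near either level comes to the truth.

The gap of this pair moves by 0.9 kcal/mol, which lies within the 1.0 kcal/mol that covers eight cases of ten; the order of the two holds, with the trifluoromethyl member the lower at B3LYP-D3(BJ)/def2-SVP as at B3LYP-D3(BJ)/def2-TZVP.

How often such an estimate holds was counted on some computed cases of the class; for further cases it may hold less often.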